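The structures come first: `O=[N+]([O-])c1ccc(C[N:9](Cc2ccccc2)C[C@@H]2CCN(C(O2)=O)C)cc1.[CH3:2][Cl:1]>>CN1CC[C@@H](C[N@+:9](Cc2ccccc2)(Cc2ccc([N+](=O)[O-])cc2)[CH3:2])OC1=O.[Cl-:1]`. N9 carries three carbon groups: a benzyl group, a second benzyl group with a nitro group para on its ring, and a methylene group that joins a ring carbon bearing oxygen. That ring has six atoms and holds a carbamate, with a methyl group on its nitrogen. No bond of that ring changes between the two sides. On the other molecule, C2 bears three hydrogens and Cl1. In the product N9 has four carbon groups and a positive formal charge, and chloride stands apart with a negative one. N9-C2 forms and C2-Cl1 breaks.

As drawn, the step is an SN2 attack on an alkyl halide by a tertiary amine.

How high does the saddle point of this step stand? Which kind of energy is being quoted, and where does the count begin? How far apart do the quoted numbers lie?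

Throughout, energies are gas-phase electronic energy, measured from the separate molecules, if nothing else is said. Behind both energies and geometries stands OrbMol v2, which is a neural network potential. This step has a 31.3 kcal/mol barrier, in electronic energy, above the separate molecules. The path started from a single starting conformer.

The kind of energy is the next thing to vary. Next to that number, on the scale of free energy (Grimme's treatment of low modes, 1 atm and 298 K), the barrier counted from the separated molecules stands 14.1 kcal/mol higher than in electronic energy. The treatment of low modes after Grimme gives each vibration an entropy between that of a harmonic oscillator and that of a free rotor, closer to the rotor the softer the vibration, while zero-point energy and enthalpy stay harmonic. On this footing the step has a 45.4 kcal/mol barrier, in free energy, above the separate molecules.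

The remaining question concerns the count itself, which for two partners can begin in either of two places. On that choice, from the two partners' complex the electronic barrier is 3.9 kcal/mol higher than from the separated molecules. The electronic figure on the second count is a 35.2 kcal/mol barrier, in electronic energy, above the complex of the two partners. Its counterpart is a 37.9 kcal/mol barrier, in free energy, above the complex of the two partners. The potential approximates ωB97M-V/def2-TZVPD.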